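The step starts from one molecule and ends in two: `C=C[C:7](=O)[CH2:3][CH:8](C)C>>C[C:8](C)=[CH2:3].C=C[CH:7]=O`. What changes in this step is this: a carbon-hydrogen bond forms, a carbon-carbon bond breaks, a carbon-hydrogen bond breaks and a carbon-carbon single bond becomes a double bond; the class of this step holds steps that start from one molecule, taken from two public data sets and computed anew, that share one pattern of such changes with it. Membership goes by the changing bonds and by which of them share an atom, not by what else the molecule bears; the largest member has 10 non-hydrogen atoms. One bond has to be made, C7-H8, and two have to be broken, C8-H8 and C3-C7. The reactant is an open-chain ketone. Its carbonyl carbon C7 bears the oxygen, a vinyl group and C3. C3 is a methylene carbon with two hydrogens, bonded to C7 on one side and to C8 on the other. C8 bears two methyl groups, C3 and H8, its one hydrogen. C7 and C8 share C3 as a neighbour and are not bonded to each other, so H8 has to cross from C8 to C7 over that one carbon. At the saddle point C3, C7, C8 and H8 form a ring of four atoms. Loss of C3-C7 splits the chain into two molecules. One is isobutene, and new in it is the C8-C3 double bond between the methylene end C3 and C8, which now bears no hydrogen. The other is acrolein, an aldehyde, with the former H8 now on C7 in place of C3. Electronic energies in the gas phase, barriers from the minimum at the reactant end of the path; both levels on geometries from B3LYP-D3(BJ)/def2-SVP. At B3LYP/def2-SVP this step's barrier is 73.9 kcal/mol, at B3LYP-D3(BJ)/def2-SVP 73.2 kcal/mol: a move by -0.7 kcal/mol. Among the 309 steps of its class computed alike the median move is -0.2 kcal/mol; between -0.6 kcal/mol and +0.3 kcal/mol lie eight of ten: this step lies under the lower end of that span. The class's median move is small, -0.2 kcal/mol, so it is the allowance that counts; what carries over to a next step computed alike is the barrier at B3LYP/def2-SVP plus the class's median, with an allowance of 0.5 kcal/mol, as an estimate of the barrier at B3LYP-D3(BJ)/def2-SVP: the sum lay that near in eight of ten or more of the steps counted. With nothing added this step's barriers at B3LYP/def2-SVP and at B3LYP-D3(BJ)/def2-SVP lie 0.7 kcal/mol apart; the class's median added gives a sum of 73.7 kcal/mol, 0.5 kcal/mol away: within the allowance; that allowance is the span's longer side from the median: a step can lie beyond the end nearer the median and within the allowance. This step is itself among the 309 steps counted.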